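In `C[C:7]1=[C:4](F)[CH2:2][C:5](=[O:9])[CH2:1]1>>C[C:7]([C:4](F)=[CH2:2])=[CH2:1].[C-:5]#[O+:9]`, two bonds have to break, C2-C5 and C1-C5, and none has to be made between atoms that are not already joined. The step drawn here, read from left to right, is a cheletropic loss of carbon monoxide from a cyclic ketone to a diene. One molecule goes in and two come out. The starting material, `C[C:7]1=[C:4](F)[CH2:2][C:5](=[O:9])[CH2:1]1`, has a ring of five carbons: C5, C2, C4, C7 and C1. C5 is the carbonyl carbon and carries O9 as its double-bonded oxygen. On either side of C5 stands a methylene carbon, C2 on one side and C1 on the other, each bearing two hydrogens. The remaining two ring atoms, C4 and C7, are joined by the ring's one carbon-carbon double bond. C4 bears the fluorine and C7 bears a methyl group. Cutting C2-C5 and C1-C5 takes C5 out of the ring with O9 still on it, and the ring is gone. That fragment is carbon monoxide, `[C-:5]#[O+:9]`, in which C5-O9 is a triple bond, with a formal negative charge on C5 and a formal positive charge on O9. The other fragment is the open chain `[CH2:1]=[C:7](C)[C:4](=[CH2:2])F`. In it, C2-C4 rises to a double bond, C7-C1 rises to a double bond, and C4-C7 drops to a single bond. C2 and C1 are now methylene ends, and the two inner carbons, C4 and C7, still bear the fluorine and the methyl group. The geometries come from B3LYP-D3(BJ)/def2-SVP; the barriers, electronic energies in the gas phase, count from the reactant at its lowest located minimum. This step's barrier reads 55.3 kcal/mol at B3LYP/def2-SVP and 54.4 kcal/mol at B3LYP-D3(BJ)/def2-SVP, a move by -0.9 kcal/mol. In its class, 378 steps computed alike, the same change comes to -1.1 kcal/mol in the median and to between -1.8 kcal/mol and -0.6 kcal/mol in eight of ten: this step lies inside that span. For a next step of this class computed alike: add the class's median to the barrier at B3LYP/def2-SVP and allow for 0.7 kcal/mol: so near the sum came to the barrier at B3LYP-D3(BJ)/def2-SVP in eight of ten or more of these steps. Tried on this step: 54.2 kcal/mol expected, 54.4 kcal/mol found at B3LYP-D3(BJ)/def2-SVP: off by 0.2 kcal/mol, inside the allowance.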